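I start with what the forecaster could see: the drawn structures, the bonds that change, the level and the medium. Every number of the calculation stayed hidden from it. So I begin with the drawing too.

Partner A is `[CH4:4]`, which bears H4 and C4, and partner B is `[CH2:9]=[CH:5][N:7]=[C:2]=N`, which bears C2, C5, N7 and C9. C4 has to bond to C2. H4 has to leave C4 and land on C9. Two bonds form and one breaks. C5-N7 rises to a double bond. C2-N7 drops to a single bond, and so does C9-C5. The reacting atoms H4, C4, C2, N7, C5 and C9 form a ring of six atoms at the transition state.

Now the forecaster's reasoning, in short. The forecaster pictured C4 attacking C2. It reasoned that methane was the worst donor for such a process. It thought that the carbon-hydrogen bond was strong and unpolarized. The forecaster argued that the methyl carbon had no lone pair or pi system to help it approach C2. It judged that C2 was electrophilic and that C9 was modestly nucleophilic. The forecaster expected a barrier in the range of direct thermal functionalization of an unactivated alkane. It reasoned that C2 would attract the methyl only weakly, so that C4-C2 should stay long at the transition state. It expected the hydrogen transfer to stand about midway. The forecaster reasoned that a strong carbon-hydrogen bond was traded for a slightly weaker one. It concluded that the step would be modestly exothermic and that the transition state would be central.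

I turn to the calculation now. Barriers are counted from the separated molecules; unless something else is named they are given in electronic energy, in the gas phase, at ωB97M-V/def2-TZVP//B3LYP-D3(BJ)/def2-SVP. I take the climb apart by partner. The 36.6 kcal/mol of electronic energy to distort partner A, the 43.9 kcal/mol of electronic energy to distort partner B and the electronic interaction energy of -23.1 kcal/mol between them add up to the barrier of 57.4 kcal/mol in electronic energy above the separated molecules at B3LYP-D3(BJ)/def2-SVP in the gas phase. The electronic distortion energy of partner B at B3LYP-D3(BJ)/def2-SVP in the gas phase, 43.9 kcal/mol, is larger than that of partner A, 36.6 kcal/mol. For the climb itself, the better-founded figure is a barrier of 60.4 kcal/mol in electronic energy above the separated molecules at ωB97M-V/def2-TZVP//B3LYP-D3(BJ)/def2-SVP in the gas phase. The blind forecast of 62.0 kcal/mol for the barrier in electronic energy above the separated molecules at ωB97M-V/def2-TZVP//B3LYP-D3(BJ)/def2-SVP in the gas phase came out 1.6 kcal/mol too high, which counts as a hit.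

Next, the geometry. I take the carbon-carbon bond now. Its goal is C4-C2 at 1.51 Å at the product end of the path. The optimised structure has C4-C2 at 2.07 Å at the transition state. The forecast of 2.10 Å for C4-C2 came out 0.03 Å too long, which counts as a hit.

I move on to the hydrogen, which stands between two carbons. H4 starts with C4-H4 at 1.10 Å at the reactant end of the path. The saddle point has C4-H4 at 1.37 Å at the transition state. On the receiving side, the end of the path has C9-H4 at 1.10 Å at the product end of the path. The saddle point there has C9-H4 at 1.44 Å at the transition state. The forecast of 1.48 Å for C9-H4 came out 0.04 Å too long, which counts as a hit.

What motion crosses the saddle? The structure carries a single imaginary frequency of 1519i cm-1. Of the stretching of the three forming and breaking bonds in the imaginary mode, C4-H4 makes up 50%. Of the stretching of the three forming and breaking bonds in the imaginary mode, C9-H4 makes up 49%. Of the stretching of the three forming and breaking bonds in the imaginary mode, C4-C2 makes up 1%.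

How far have the bonds come? Bond orders are Wiberg bond orders in the IAO basis and charges are IAO charges, at B3LYP-D3(BJ)/def2-SVP. Here I read a C9-H4 bond order of 0.41 at the transition state, a C4-C2 bond order of 0.42 and a C4-H4 bond order of 0.46. Along the chain from C2 to C9 I read a C2-N7 bond order of 1.48, a C5-N7 bond order of 1.43 and a C9-C5 bond order of 1.40. I convert the three main bonds to progress, one at a time. C9-H4 has covered 43% of the way to its product bond order. C4-C2 has covered 42% of the way to its product bond order. C4-H4 has covered 53% of the way to its product bond order. On average the three forming and breaking bonds stand at 46% of their change in bond order. The blind forecast that the transition state would be central holds: the transition state is central.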